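In `C[C:2](=O)[O:9]/[CH:5]=[N:6]/c1ccc(Br)cc1>>C[C:2](=O)[N:6](c1ccc(Br)cc1)[CH:5]=[O:9]`, N6-C2 forms. O9-C2 breaks in the same step. The step drawn here, read from left to right, is a Mumm rearrangement.

The reactant is an isoimide with an acetyl group held on O9, and C2 is the carbonyl carbon of that group. O9 is also bonded to C5, a carbon that bears one hydrogen. C5 is joined by a double bond to N6, an imine nitrogen that bears a para-bromophenyl ring. The product is an isomer of the reactant: an imide in which N6 carries the acetyl group and a formyl group, with C5 as the formyl carbon. C2 therefore changes partner, from the oxygen on C5 to the nitrogen on C5. O9 and N6 stay bonded to C5 on both sides of the arrow, but the double bond is drawn in a new place. C5-O9 rises to a double bond, and C5-N6 drops to a single bond. N6 has two neighbours in the reactant and three in the product. O9 starts with two neighbours and ends as a carbonyl oxygen with one. The reactant has one carbon-oxygen double bond, at C2; the product has two, at C2 and at C5.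

Geometries, harmonic frequencies and energies are all computed at B3LYP-D3(BJ)/def2-SVP in the gas phase; in this class one molecule becomes another; for both reaction energies the reactant side's energy is taken off the product side's: a difference between the reactant and the product, each at its lowest located minimum. In electronic energy the reaction energy is -13.1 kcal/mol, with zero-point energy -12.8 kcal/mol: this step's correction comes to +0.3 kcal/mol. Zero-point energy is what vibrations hold even at absolute zero; no molecule is gained or lost here, so the correction reflects stiffer or softer vibrations, not more or fewer of them. For the 14,077 computed steps of whatever class in which one molecule becomes another, the largest with 26 non-hydrogen atoms, the median of the corrections is 0.0 kcal/mol and four in five fall between -0.9 kcal/mol and +1.8 kcal/mol; for a step whose class is not counted, that gives: the electronic reaction energy as it stands, margin 1.8 kcal/mol. The 147 steps counted for this class have their median correction at +0.9 kcal/mol, and four in five of the corrections lie between +0.4 kcal/mol and +1.1 kcal/mol; this step lies under that range. For a further step of the class: add 0.9 kcal/mol to its electronic reaction energy to obtain the one with zero-point energy; margin 0.5 kcal/mol (how far that range reaches from its median); it is the correction's spread that the margin measures: how accurate the reaction energy is at this level is another matter. On this step the coarser rule adds nothing: -13.1 kcal/mol against -12.8 kcal/mol computed, 0.3 kcal/mol apart, inside the coarser rule's margin of 1.8 kcal/mol. Worked with the class's median, -13.1 kcal/mol plus 0.9 kcal/mol comes to -12.2 kcal/mol, 0.6 kcal/mol from the computed -12.8 kcal/mol, outside the class's margin of 0.5 kcal/mol; on this step the rule by the count of molecules is the closer of the two.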